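I look at what sits on the reacting atoms in `c1cc([C:4]([CH:6]=[C:2]=[O:7])=[O:5])ccn1.C[C:9](C(F)(F)F)=[O:8]>>C[C@:9]1(C(F)(F)F)[O:5][C:4](c2ccncc2)=[CH:6][C:2](=[O:7])[O:8]1`. C2 is the central carbon of the ketene, doubly bonded to O7 and to C6. C6 carries one hydrogen and joins C2 to C4. C4 is a ketone carbon: it holds O5 and a pyridine ring, attached at the ring carbon opposite the nitrogen. In the other molecule, C9 holds O8, with a methyl group and a trifluoromethyl group beside it.

Now I commit to the bonds. O5-C9 forms. C2-O8 forms. C9-O8 drops to a single bond. O5-C4 drops to a single bond. C6-C2 drops to a single bond. C4-C6 rises to a double bond. The product contains a six-membered ring.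

The step drawn here, read from left to right, is a [4+2] cycloaddition of an alpha-oxoketene with a carbonyl compound to a 1,3-dioxin-4-one.

I have one saddle point here. How high is it? Does its number stay put when I change the kind of energy? And from where do I count?

I fix the convention now. Energies are given in electronic energy at ωB97M-V/def2-TZVP//B3LYP-D3(BJ)/def2-SVP in the gas phase, unless something else is named, and a barrier is counted from the separated molecules.

I start from the bare electronic energy. The calculation finds a 2.3 kcal/mol barrier in electronic energy above the separated molecules at ωB97M-V/def2-TZVP//B3LYP-D3(BJ)/def2-SVP in the gas phase.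

Zero-point energy is my next step. With it, I write down a 3.8 kcal/mol barrier in electronic energy with zero-point energy above the separated molecules at ωB97M-V/def2-TZVP//B3LYP-D3(BJ)/def2-SVP in the gas phase.

Next, the step has a 3.1 kcal/mol barrier in enthalpy above the separated molecules at ωB97M-V/def2-TZVP//B3LYP-D3(BJ)/def2-SVP in the gas phase.

Then I turn to free energy. The saddle point now stands at an 18.6 kcal/mol barrier in free energy (harmonic, 1 atm) above the separated molecules at ωB97M-V/def2-TZVP//B3LYP-D3(BJ)/def2-SVP in the gas phase.

The low modes are next. The treatment after Grimme places each vibration's entropy between that of a harmonic oscillator and that of a free rotor, closer to the rotor the softer the vibration, and it leaves zero-point energy and enthalpy harmonic. With that treatment, I read an 18.7 kcal/mol barrier in free energy (low modes after Grimme, 1 atm) above the separated molecules at ωB97M-V/def2-TZVP//B3LYP-D3(BJ)/def2-SVP in the gas phase.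

The standard state is the last thing I change. I now note a 16.8 kcal/mol barrier in free energy (low modes after Grimme, 1 M) above the separated molecules at ωB97M-V/def2-TZVP//B3LYP-D3(BJ)/def2-SVP in the gas phase.

Now the starting point. Taking a second zero, I get an 8.9 kcal/mol barrier in electronic energy above the complex of the two partners at ωB97M-V/def2-TZVP//B3LYP-D3(BJ)/def2-SVP in the gas phase. For the Grimme treatment, I write down an 11.3 kcal/mol barrier in free energy (low modes after Grimme, 1 atm) above the complex of the two partners at ωB97M-V/def2-TZVP//B3LYP-D3(BJ)/def2-SVP in the gas phase.

How far apart do the two zeros lie? Counted from the complex of the two partners the barrier in electronic energy at B3LYP-D3(BJ)/def2-SVP in the gas phase is 9.5 kcal/mol higher than counted from the separated molecules. The depth of the complex is no sharp number here: in a double-zeta basis close partners borrow each other's basis functions, and that lowers both the complex and the transition state by a few kcal/mol against the separated molecules.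

Where does the step lead? It leads to the ring.

The step has a -23.8 kcal/mol reaction energy in electronic energy between the minima at the two ends of the path at B3LYP-D3(BJ)/def2-SVP in the gas phase.

The step shows a -23.9 kcal/mol reaction energy in electronic energy between the minima at the two ends of the path at ωB97M-V/def2-TZVP//B3LYP-D3(BJ)/def2-SVP in the gas phase.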